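The step under discussion is `CC[C@]1([N:7](CCC[CH2:6][Br:5])CCC1)c1nc2c(cccc2C(=O)N)[nH]1>>C1[N+:7]2([CH2:6]CCC2)[C@@](CC)(c2[nH]c3c(c(ccc3)C(N)=O)n2)CC1.[Br-:5]`. The forecaster thought first of charge and reasoned that a neutral molecule would give a separated cation and anion. In kind, the step is a cyclisation in which an amine expels bromide from its own chain. The product carries a new five-membered ring and a positively charged spiro nitrogen, and bromide stands apart as an anion. N7-C6 forms and C6-Br5 breaks.

The forecaster argued that the developing charges would have nothing to support them in the gas phase. It reasoned that this would be the main source of the barrier. The forecaster expected the carbon-bromine bond to stretch until it had built up ionic character. Several features should ease the closure. The tether should hold the nucleophile close, and the five-membered closure should allow a nearly collinear approach. The alkylated amine should be a fairly strong donor. The polarisable benzimidazole ring and amide group should help to carry the charge separation. Other features should work against the closure. The quaternary carbon beside N7 should hinder the attack, and the spiro nitrogen should be a demanding centre to build. A folded reactant minimum might also raise the barrier. From this balance the forecaster inferred a single value for the barrier. The forecaster pictured N7-C6 as only moderately longer at the transition state than in the product. It pictured C6-Br5 as strongly stretched at that same point.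

A neural network potential named OrbMol v2 yielded energies and geometries. The measure is gas-phase electronic energy, from the minimum on the reactant side. For the step as a whole the calculation shows an 11.5 kcal/mol reaction energy between the two end minima, with the products still together as an ion pair. The climb comes out as a barrier of 28.0 kcal/mol. The blind guess of 24.0 kcal/mol for the barrier turned out 4.0 kcal/mol too low. The path was followed from one starting conformer.

Now the two changing bonds. GFN2-xTB provided the bond orders, of Wiberg's kind. The saddle point carries a bond order of 0.35 for N7-C6 at the saddle and a bond order of 0.52 for C6-Br5.

The new ring bond comes next. In the product the optimised structure shows N7-C6 measuring 1.53 Å at the path's product end. The saddle point shows N7-C6 at 2.00 Å at the transition state. The guess of 2.02 Å for N7-C6 proved 0.02 Å too long.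

There remains the bond to bromine. The computed reactant has C6-Br5 measuring 1.96 Å at the start of the path, and the saddle point has a C6-Br5 distance of 2.55 Å in the transition state. The forecast of 2.55 Å for C6-Br5 came out right to the printed digit. The potential was built to copy ωB97M-V in def2-TZVPD. The reaction energy is uphill only because nothing solvates the ions in the gas phase: in a polar solvent such a ring closure runs downhill, to the ammonium salt.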